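Look at what sits on the reacting atoms in `O[C:6](O)=[O:7].N[C:4](N)=[NH:1]>>N[C:4]1(N)[O:7][C:6](O)(O)[NH:1]1`: C6 bears two hydroxyl groups and C4 bears two amino groups. What changes in this step is this: a carbon-nitrogen bond forms, a carbon-oxygen bond forms, a carbon-nitrogen double bond becomes a single bond and a carbon-oxygen double bond becomes a single bond; the class of this step holds steps that start from two molecules, taken from a public data set and computed anew, that share one pattern of such changes with it. The sorting looks at the changing bonds and at which of them share an atom, at nothing beyond in the molecules; the members hold up to 9 non-hydrogen atoms.

What are the two molecules? The one on the left is carbonic acid, whose central carbon C6 has a double bond to O7. The other is guanidine, whose central carbon C4 has a double bond to N1, and N1 carries one hydrogen. You have one double bond in each molecule, and the step uses both of them. Which atom goes to which partner? The nitrogen of one molecule attaches to the carbon of the other: C6-N1 forms. The oxygen does the same in the opposite sense: O7-C4 forms. What becomes of the two double bonds? C6-O7 drops to a single bond, and C4-N1 drops to a single bond. What shape do you get at the saddle point? The reacting atoms form a ring of four atoms. And what is new in the product? It holds a four-membered ring. O7 and N1 now each bridge C4 and C6, and each of these two carbons has four single bonds.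

Gas phase, electronic energies, barriers from the separated molecules; the geometries come from B3LYP-D3(BJ)/def2-SVP. Between M06-2X/def2-TZVP and ωB97M-V/def2-TZVP this step's barrier moves by -2.0 kcal/mol: from 31.6 kcal/mol to 29.6 kcal/mol. The class's own record, 88 steps computed alike: a median move of -1.5 kcal/mol, eight of ten from -2.3 kcal/mol to -0.9 kcal/mol: this step lies inside that span. The barrier at M06-2X/def2-TZVP with the class's median added came within 0.8 kcal/mol of the barrier at ωB97M-V/def2-TZVP in eight of ten or more of these steps: allow for as much on a next step of the class. Taken as it is, this step's barrier at M06-2X/def2-TZVP misses the one at ωB97M-V/def2-TZVP by 2.0 kcal/mol; with the median added it reads 30.1 kcal/mol and misses by 0.5 kcal/mol: within the allowance. This step is one of the 88 steps counted.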